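`F[C:6](=[CH2:5])[CH:9]=[O:1].C1C[CH:7]=[CH:2]O1>>F[C:6]1=[CH:9][O:1][C@@H:7]2CCO[C@@H:2]2[CH2:5]1`

`CC[C:6](=[CH2:5])[CH:9]=[O:1].C1C[CH:7]=[CH:2]O1>>CC[C:6]1=[CH:9][O:1][C@@H:7]2CCO[C@@H:2]2[CH2:5]1`

The pair shown is made of two reactions of a single class: from left to right as drawn, a hetero-Diels-Alder reaction of a heterodiene with an alkene each time.

Single change between the two: the fluoro member has a fluorine atom on C6 where the ethyl member has an ethyl group. The rest of this note goes for both members. Left-hand side, two molecules. One is an open-chain aldehyde: the methylene carbon C5 is double-bonded to C6, C6 is singly bonded to the aldehyde carbon C9, and C9 is double-bonded to O1. The other is a five-membered cyclic enol ether, with its double bond between C2 and C7 and the ring oxygen attached to C2. Right-hand side, one molecule: a new six-membered ring of C5, C6, C9, O1, C7 and C2, fused to the five-membered ring along C2-C7. C5-C2 forms, and O1-C7 forms. C5-C6 drops to a single bond, C9-O1 drops to a single bond, and C2-C7 drops to a single bond. C6-C9 rises to a double bond. Where the changed group sits: on C6 on both sides, directly on an atom whose bonds change. C6 itself is in neither new bond; it is next to C5, one end of the new C5-C2 bond.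

The structures of reactants and products were optimised once, at B3LYP-D3(BJ)/def2-SVP, and both levels use them; one definition serves both members: right-hand side less left-hand side, taken between the separate, relaxed molecules of the two sides; a difference of 1.0 kcal/mol or less is too close to call; above that, the lower reaction energy is the more negative or less positive one; neither the kind of energy nor the medium changes: each number is an electronic reaction energy in the gas phase.

At M06-2X/def2-TZVP, -30.2 kcal/mol is computed as the reaction energy of the fluoro member, -28.6 kcal/mol as that of the ethyl member: the fluoro member is lower in reaction energy by 1.6 kcal/mol.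

The reaction energies at ωB97M-V/def2-TZVP are -29.5 kcal/mol (the fluoro member) and -28.5 kcal/mol (the ethyl member), 1.0 kcal/mol from each other: no lower member is named.

On paper, the ethyl member's reaction forwards and the fluoro member's backwards add up to an exchange, whose energy is the ethyl member's reaction energy less the fluoro member's.

The step from M06-2X/def2-TZVP to ωB97M-V/def2-TZVP changes the reaction energy of the fluoro member by +0.7 kcal/mol and that of the ethyl member by +0.1 kcal/mol; the difference was +1.6 kcal/mol and becomes +1.0 kcal/mol: a change of 0.6 kcal/mol.

In this class, where 112 pairs of 141 reactions are counted, a reaction energy shifts by 0.5 kcal/mol in the median, a difference by 0.3 kcal/mol (sizes only); eight in ten differences change by 0.5 kcal/mol at most; for the 85 pairs that can be ranked at M06-2X/def2-TZVP, the ranking at ωB97M-V/def2-TZVP is the same in 80, reversed in none and too close to call in 5; that count includes this pair.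

Looking ahead to the next pair of this class, estimate the difference at ωB97M-V/def2-TZVP by the one at M06-2X/def2-TZVP; eight times out of ten the two lie within 0.5 kcal/mol; the lower member stays the lower in 80 of 85 pairs that can be ranked; single reaction energies are shifted more, but less than twice as much: 0.5 kcal/mol against 0.3 kcal/mol in the median; the counts compare one setting with the other and give no verdict on either level.

For this pair the rule is off by 0.6 kcal/mol, a miss outside the 0.5 kcal/mol that covers eight pairs in ten; the fluoro member lies lower at M06-2X/def2-TZVP, while at ωB97M-V/def2-TZVP no lower member can be named.

How often such an estimate holds was counted on some computed cases of the class; for further cases it may hold less often.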